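`COC(=O)[N:5]=[N+:4]=[N-:1].CCOC[C:2]#[CH:8]`

In this reaction, N5 of the azide bears the methoxycarbonyl group, N4 stands in the middle of the nitrogen chain and N1 is its terminal nitrogen; on the alkyne, C2 carries the ethoxymethyl group and C8 carries a hydrogen: `COC(=O)[N:5]=[N+:4]=[N-:1].CCOC[C:2]#[CH:8]>>CCOC[c:2]1[n:1][n:4][n:5](C(=O)OC)[cH:8]1`. As drawn, from left to right, this step is a 1,3-dipolar cycloaddition of an azide to an alkyne. Two bonds form, N5-C8 and N1-C2. The product `CCOC[c:2]1[cH:8][n:5](C(=O)OC)[n:4][n:1]1` is a five-membered ring of three nitrogens and two carbons, with the methoxycarbonyl group on N5 and the ethoxymethyl group on C2.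

The saddle point and the minima on both sides were optimised at B3LYP-D3(BJ)/def2-SVP in the gas phase. Two further levels, M06-2X/def2-TZVP and ωB97X-D/def2-SVP, enter as single points on those geometries. The discussion concerns this one saddle point and these levels alone. How high does the saddle point stand above the starting molecules? And how much does that figure depend on the level used to evaluate the energy?

Here the level is B3LYP-D3(BJ)/def2-SVP in the gas phase, energies are told in electronic energy and a barrier is measured from the separated molecules, save where something else is named. The step faces a 13.5 kcal/mol barrier at B3LYP-D3(BJ)/def2-SVP in the gas phase, in electronic energy, above the separated molecules. The first of the other levels assigns it a 23.1 kcal/mol barrier at M06-2X/def2-TZVP//B3LYP-D3(BJ)/def2-SVP in the gas phase, in electronic energy, above the separated molecules. The second assigns it a 17.9 kcal/mol barrier at ωB97X-D/def2-SVP//B3LYP-D3(BJ)/def2-SVP in the gas phase, in electronic energy, above the separated molecules.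

What of the two ends of the path, the starting molecules and the ring? The optimisation level gives a reaction energy of -69.6 kcal/mol at B3LYP-D3(BJ)/def2-SVP in the gas phase, in electronic energy, between the separate, relaxed molecules of the two sides. The next single point gives a reaction energy of -65.3 kcal/mol at M06-2X/def2-TZVP//B3LYP-D3(BJ)/def2-SVP in the gas phase, in electronic energy, between the separate, relaxed molecules of the two sides. The remaining one gives a reaction energy of -75.6 kcal/mol at ωB97X-D/def2-SVP//B3LYP-D3(BJ)/def2-SVP in the gas phase, in electronic energy, between the separate, relaxed molecules of the two sides.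

The barriers can now be set beside the one from the level of the geometries, in the same order of levels. Set against B3LYP-D3(BJ)/def2-SVP, M06-2X/def2-TZVP//B3LYP-D3(BJ)/def2-SVP raises the barrier, counted from the separated molecules, by 9.6 kcal/mol; both barriers are in electronic energy in the gas phase. In the same terms, set against B3LYP-D3(BJ)/def2-SVP, ωB97X-D/def2-SVP//B3LYP-D3(BJ)/def2-SVP raises the barrier, counted from the separated molecules, by 4.4 kcal/mol; both barriers are in electronic energy in the gas phase.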